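`c1cc([N:2]=[C:7]=[N:10]c2ccncc2)ccn1.[O:4]=[CH:9][OH:5]`

Which bonds change, and between which named atoms, when formic acid meets a carbodiimide that bears two pyridine rings, and what barrier does the calculation find for the step? In the carbodiimide, C7 is doubly bonded to N2 and to N10 and bears nothing else. Each of these two nitrogens carries a pyridine ring, joined through the ring carbon opposite the ring nitrogen. In formic acid, C9 bears one hydrogen, a double bond to O4 and a single bond to O5, and O5 carries H5. No atom in the drawing has a formal charge. The reaction as drawn is `c1cc([N:2]=[C:7]=[N:10]c2ccncc2)ccn1.[O:4]=[CH:9][OH:5]>>c1cc([NH:2]/[C:7](=[N:10]/c2ccncc2)[O:4][CH:9]=[O:5])ccn1`. The step drawn here, read from left to right, is an addition of a carboxylic acid to a carbodiimide over a ring of six, giving the O-acylisourea. H5 leaves O5 and passes to N2: O5-H5 breaks and N2-H5 forms. C7-O4 forms, so the acid bonds to C7 through its carbonyl oxygen O4, and the oxygen that gives up H5 is the other one, O5. O4-C9 drops to a single bond, C9-O5 rises to a double bond, and N2-C7 drops to a single bond. In the product, C7 bears O4, N2 and N10; N2 carries the former H5 and its pyridine ring, and O4 links C7 to C9, whose carbonyl oxygen is now O5. Each barrier stands above the separated molecules; every structure stays as optimised in the gas phase; a solvent model changes the energy alone; every barrier here is an electronic energy at B3LYP-D3(BJ)/def2-SVP. This step's barrier is 6.3 kcal/mol in a conductor-like polarizable continuum model of acetonitrile and 6.8 kcal/mol in the SMD (solvation model based on density) continuum model of acetonitrile; that makes a shift of +0.5 kcal/mol. Among the steps counted for the class, 69 in all, eight of ten shifts lie from +0.5 kcal/mol to +1.2 kcal/mol, around a median of +0.8 kcal/mol; this step belongs to those counted and lies at the lower edge of that span. Where a further step of this class comes in, the class's rule gives that step's barrier in the SMD model of acetonitrile as the one in the conductor-like model of acetonitrile plus 0.8 kcal/mol; the margin on that is 0.4 kcal/mol, the farthest that the span runs from its median; the margin is as wide as the shift scatters in the class and says nothing of a model's accuracy. Carried out on this step, the rule gives 6.3 kcal/mol plus 0.8 kcal/mol, that is 7.1 kcal/mol; in the SMD model of acetonitrile the calculation finds 6.8 kcal/mol, so that 0.3 kcal/mol lies between the two, inside the margin; with nothing added the gap would be 0.5 kcal/mol. For steps of this kind the more reliable ωB97M-V/def2-TZVP puts the gas-phase barrier about 6 kcal/mol higher than B3LYP-D3(BJ)/def2-SVP does.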